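The forecaster could see the drawn structures, the list of bonds that change, and the level and medium of the calculation; it could see no energy, no distance and no bond order. The reactant `C[c:5]1[cH:2][n:9][o:3][cH:6]1` is a five-membered ring in which O3 and N9 are neighbours, and C5 carries the methyl group. Its labelled form is `C[c:5]1[cH:2][n:9][o:3][cH:6]1`. The products are `[CH:6]#[C:5]C` and `[CH:2]#[N+:9][O-:3]`. To reach them, C5-C2 breaks and C6-O3 breaks, so the ring falls into a fragment of two ring atoms and a fragment of three. The reacting atoms at the saddle point form a ring of five.

The forecaster reasoned that the ring would give up its special stability on opening, so that the step should be strongly uphill. It thought that the reverse addition would need only a small barrier of its own. The barrier of the fragmentation was therefore expected to be the whole reaction energy with that small amount on top. The forecaster held that the methyl group on C5 would change little. From the uphill course it inferred that the transition state should lie late, with both breaking bonds already long. The forecaster argued that in the reverse addition the carbon-carbon bond should form ahead of the carbon-oxygen bond, so it expected C5-C2 to be the shorter and C6-O3 the longer of the two distances at the saddle point.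

Geometry comes before energy. In the ring the calculation gives C5-C2 measuring 1.43 Å at the reactant end of the path and C6-O3 measuring 1.34 Å. At the saddle point it finds C5-C2 at 2.20 Å and C6-O3 at 2.37 Å at the transition state. For what follows, by bond order is meant the Wiberg bond order in the IAO basis, by charge the IAO charge, at B3LYP-D3(BJ)/def2-SVP. On the state of the two bonds, the bond order of C5-C2 at the transition state, 0.28, is larger than that of C6-O3, 0.21. Within the fragments the calculation gives C5-C6 with a bond order of 2.60 at the transition state and N9-C2 with a bond order of 2.16. As a measure of progress, on average the two breaking bonds stand at 80% of their change in bond order. As for the course of the path, the path runs in one stage.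

Now the energies: energies are given in electronic energy at M06-2X/def2-TZVP//B3LYP-D3(BJ)/def2-SVP in the gas phase, unless something else is named, and a barrier is counted from the minimum at the reactant end of the path. For the step as a whole the calculation gives a reaction energy of 76.2 kcal/mol in electronic energy between the minima at the two ends of the path at M06-2X/def2-TZVP//B3LYP-D3(BJ)/def2-SVP in the gas phase. For the climb, the same saddle point gives a barrier in electronic energy above the minimum at the reactant end of the path in the gas phase of 93.4 kcal/mol at B3LYP-D3(BJ)/def2-SVP, 99.9 kcal/mol at ωB97M-V/def2-TZVP and 98.7 kcal/mol at M06-2X/def2-TZVP.

The verdicts can be taken item by item. On the barrier, the blind forecast of 75.0 kcal/mol for the barrier in electronic energy above the minimum at the reactant end of the path at M06-2X/def2-TZVP//B3LYP-D3(BJ)/def2-SVP in the gas phase came out 23.7 kcal/mol too low. On the position of the saddle point, the blind forecast that the transition state would be late holds: this is a late transition state. On the carbon-carbon distance, the blind forecast of 2.15 Å for C5-C2 at the transition state came out 0.05 Å too short, which counts as a hit. On the carbon-oxygen distance, the forecast of 2.30 Å for C6-O3 came out 0.07 Å too short, which counts as a hit.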